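I start with what is drawn. The reactant is `C/[C:8](=[N:1]/[NH2:3])[O:4]N`. C8 carries a methyl group, a double bond to N1, and O4. O4 carries an amino group of its own. N1 is bonded to N3, and N3 is the end of the chain with its hydrogens, one of them H3. The products are `C[C-:8]=[N+:1]=[NH:3]` and `N[OH:4]`.

Now the bonds. C8-O4 breaks. N3-H3 breaks. O4-H3 forms. That sends H3 from one end of the chain to the oxygen at the other end. I count the atoms in the loop: H3, N3, N1, C8, O4. The reacting atoms form a ring of five atoms at the transition state.

What would one expect from the structures alone? The forecaster reasoned that a loop of this size would force the hydrogen onto a bent trajectory, and it expected the climb to cost accordingly. The forecaster judged the hydrogen on N3 to be only mildly acidic. It reasoned that O4 would accept the hydrogen only once the carbon-oxygen bond had lengthened considerably. So the carbon-oxygen bond should stretch first, and the hydrogen should cross afterwards. The transition state was expected to look like the products. The forecaster pictured a second stage on the way down, in which the hydrogen would finish its transfer.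

Now I walk the path. Two conventions before any number. For energies, what follows is electronic energy at B3LYP-D3(BJ)/def2-SVP in the gas phase wherever nothing else is named, with each barrier counted from the minimum at the reactant end of the path. For the bonds, by bond order is meant the Wiberg bond order in the IAO basis.

I look at the start of the stretch. Where does H3 stand relative to O4 and N3? In the calculation, at 3% of the stretch of the path in which the bonds change the electronic energy at B3LYP-D3(BJ)/def2-SVP in the gas phase is 11.8 kcal/mol above the minimum at the reactant end of the path, with O4-H3 at 1.89 Å (bond order 0.04), C8-O4 at 1.50 Å (0.90), N3-H3 at 1.04 Å (0.87).

Next I go to the top. I want the same three bonds there, and the energy with them. The computed path shows that at 56% of that stretch the energy is 56.5 kcal/mol, with O4-H3 at 1.06 Å (bond order 0.61), C8-O4 at 1.93 Å (0.37), N3-H3 at 1.53 Å (0.28). This point is the saddle: the transition state lies at 56% of the stretch of the path in which the bonds change.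

How do the two bonds to H3 compare there? The bond orders say that at the transition state, O4-H3 and N3-H3 are about equally far along.

On the character of the saddle, the blind forecast that the transition state would be late holds: judged by how far the bond changes have come, the transition state is late.

Now the sequence. I ask where each bond crosses its midpoint. For the new bond to oxygen, O4-H3 reaches half of its change at 43% of the stretch of the path in which the bonds change. For the bond that lets the hydrogen go, N3-H3 reaches half of its change at 44% of that stretch. For the leaving group, C8-O4 reaches half of its change at 46% of that stretch. The blind forecast that C8-O4 would change before O4-H3 along the path stays open: the calculation does not settle it.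

What about the way down from the saddle? Concerning the number of stages, the forecast that the path would run in two stages does not hold: the path has a single stage.

Last, the height. The optimised path has a 56.5 kcal/mol barrier in electronic energy above the minimum at the reactant end of the path at B3LYP-D3(BJ)/def2-SVP in the gas phase. Single points on the same geometries yield a 61.2 kcal/mol barrier in electronic energy above the minimum at the reactant end of the path at ωB97M-V/def2-TZVP//B3LYP-D3(BJ)/def2-SVP in the gas phase. For the height itself, the blind forecast of 40.0 kcal/mol for the barrier in electronic energy above the minimum at the reactant end of the path at B3LYP-D3(BJ)/def2-SVP in the gas phase was 16.5 kcal/mol too low.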